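`Cl[C:9]#[N+:8][O-:6].C[C:7](C)=[CH2:4]>>C[C:7]1(C)[C:9](Cl)=[N:8][O:6][CH2:4]1`

`[CH:9]#[N+:8][O-:6].C[C:7](C)=[CH2:4]>>C[C:7]1(C)[CH:9]=[N:8][O:6][CH2:4]1`

One class holds both reactions shown: taken from left to right as drawn, either one is a 1,3-dipolar cycloaddition of a nitrile oxide to an alkene.

The alkene `[CH2:4]=[C:7](C)C` stands on the left-hand side of both reactions, with a double bond C7-C4 and two methyl groups on C7. Beside it stands a nitrile oxide with the atom chain C9, N8, O6: `[O-:6][N+:8]#[C:9]Cl` in the chloro member and `[CH:9]#[N+:8][O-:6]` in the hydrogen member. The right-hand side holds one molecule, a five-membered ring of C9, N8, O6, C4 and C7: `C[C:7]1(C)[CH2:4][O:6][N:8]=[C:9]1Cl` in the chloro member and `C[C:7]1(C)[CH:9]=[N:8][O:6][CH2:4]1` in the hydrogen member. In both members two bonds form, C9-C7 and O6-C4. C7-C4 drops to a single bond, and C9-N8, triple on the left-hand side, is double on the right-hand side. The formal positive charge on N8 and the formal negative charge on O6 are gone from the right-hand side. The one group that is changed stands on C9: a chlorine atom in the chloro member, a hydrogen atom in the hydrogen member. On both sides it sits directly on C9, an atom whose bonds change.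

Which member has the lower, that is the more negative, reaction energy is said only for differences above 1.0 kcal/mol; the four numbers rest on the structures optimised at B3LYP-D3(BJ)/def2-SVP; the reaction energies compared are electronic ones, for the gas phase; right-hand side less left-hand side, taken between the separate, relaxed molecules of the two sides: that is either member's reaction energy.

At B3LYP/def2-SVP the chloro member shows a reaction energy of -45.3 kcal/mol, the hydrogen member one of -34.6 kcal/mol; the two differ by 10.7 kcal/mol, with the chloro member the lower.

Taken at B3LYP-D3(BJ)/def2-SVP, the reaction energy is -52.2 kcal/mol in the chloro member's case and -39.8 kcal/mol in the hydrogen member's: a difference of 12.4 kcal/mol, and the chloro member lies lower.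

The hydrogen member's reaction energy less the chloro member's equals the energy of an exchange on paper, in which the hydrogen member's reaction runs forwards and the chloro member's backwards.

Between B3LYP/def2-SVP and B3LYP-D3(BJ)/def2-SVP the shifts in reaction energy are -6.9 kcal/mol for the chloro member, -5.2 kcal/mol for the hydrogen member; the difference reads +10.7 kcal/mol at B3LYP/def2-SVP and +12.4 kcal/mol at B3LYP-D3(BJ)/def2-SVP and so changes by 1.7 kcal/mol.

Within the class (865 counted pairs from 961 reactions), one reaction energy shifts by 7.4 kcal/mol and a pair's difference by 0.6 kcal/mol (median sizes); in eight pairs out of ten the difference changes by 1.3 kcal/mol at most; 597 pairs can be ranked at B3LYP/def2-SVP, and at B3LYP-D3(BJ)/def2-SVP the ranking is unchanged in 528, reversed in 8 and lost, as too close, in 61; that count includes this pair.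

If the pair is a new one of this class, the difference at B3LYP/def2-SVP is kept as the estimate at B3LYP-D3(BJ)/def2-SVP, with 1.3 kcal/mol either way covering eight cases out of ten; in 528 of the 597 ranked pairs the lower member stays the same; the 0.6 kcal/mol of a difference compares with 7.4 kcal/mol for a reaction energy on its own: at least double; the accuracy of either level is not what these counts test.

In this pair the difference changes by 1.7 kcal/mol, outside the rule's 1.3 kcal/mol; the chloro member stays the lower member, at B3LYP/def2-SVP and at B3LYP-D3(BJ)/def2-SVP.

How often such an estimate holds was counted on some computed cases of the class; for further cases it may hold less often.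

With the geometries unchanged, a better level, ωB97M-V/def2-TZVP, gives reaction energies of -59.5 kcal/mol for the chloro member and -46.2 kcal/mol for the hydrogen member.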